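Which bonds have to be made and broken, named by their atom labels, in `[O:3]=[C:5]=[CH2:6].[H]/N=C/[C:1](=O)[NH2:2]>>[H]/N=C/[C:1](=O)[CH2:6][C:5](=[O:3])[NH2:2]`? The class of this step gathers steps that start from two molecules, drawn from a public data set and recomputed alike, in each of which, as here, a carbon-carbon bond forms, a carbon-nitrogen bond forms, a carbon-nitrogen bond breaks and a carbon-carbon double bond becomes a single bond. In the steps of one class the same bonds change and the same ones share an atom; the members have at most 10 non-hydrogen atoms.

C6-C1 forms, C5-N2 forms, C1-N2 breaks, and C6-C5 drops to a single bond.

What are the two molecules that meet? One is ketene, `[CH2:6]=[C:5]=[O:3]`: C6 is a methylene end double-bonded to C5, and C5 is the central carbon, double-bonded to O3 as well. The other, `[H]/N=C/[C:1]([NH2:2])=O`, is a primary amide. Its carbonyl carbon C1 bears the amino nitrogen N2, the carbonyl oxygen and an imine carbon, and the imine nitrogen carries one hydrogen.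

What does each reacting atom bear in the product, `[H]/N=C/[C:1](=O)[CH2:6][C:5]([NH2:2])=[O:3]`? C6 is now a methylene carbon bonded to both C1 and C5. C1 is a ketone carbon, holding its oxygen, the imine carbon and C6. C5 is the carbonyl carbon of a new primary amide, bearing O3, N2 and C6.

What shape do the reacting atoms take at the saddle point? There, four of the five labelled atoms form a ring, and the remaining one lies outside it.

The geometries come from B3LYP-D3(BJ)/def2-SVP; the barriers, electronic energies in the gas phase, count from the separated molecules.

From B3LYP-D3(BJ)/def2-SVP to ωB97M-V/def2-TZVP this step's barrier goes from 34.9 kcal/mol to 41.2 kcal/mol: by +6.3 kcal/mol. The class's own record, 217 steps computed alike: a median move of +3.7 kcal/mol, eight of ten from +2.1 kcal/mol to +5.5 kcal/mol: this step lies over the upper end of that span. An estimate for a next step of the class computed alike: its barrier at B3LYP-D3(BJ)/def2-SVP and the class's median on top, 1.8 kcal/mol either way, for the barrier at ωB97M-V/def2-TZVP; eight of ten or more of the counted steps bear that out. This step's own two misses: 6.3 kcal/mol with nothing added, 2.6 kcal/mol with the median added (38.6 kcal/mol against 41.2 kcal/mol); the second is outside the allowance. This step belongs to the 217 steps counted.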